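Which bonds change between which atoms in the step `N#C[C@H:1]1[C:3](=O)[CH:8]=[C:2]1C1CC1>>N#C/[CH:1]=[C:2](/C1CC1)[CH:8]=[C:3]=O`, and how high is its barrier in each of two kinds of calculation? C1 bears a cyano group and one hydrogen, and it stands next to the carbonyl carbon C3. C2, the other neighbour of C1, bears a cyclopropyl group. C8 carries one hydrogen and links C3 to C2, and the drawn double bond of the ring lies between C8 and C2. The reactant `N#C[C@H:1]1[C:3](=O)[CH:8]=[C:2]1C1CC1` thus holds a four-membered ring made of carbon atoms alone, with a ketone and one double bond in it, and a three-membered ring as its substituent. It has one stereocentre as drawn, at C1. As drawn, from left to right, this step is an electrocyclic ring opening of a cyclobutenone to a vinylketene.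

Of the bonds of the ring, C3-C1 breaks, and the ring is open. C3-C8 rises to a double bond. C2-C1 rises to a double bond as well. C8-C2 drops to a single bond. The cyano group and the cyclopropyl group stay on their atoms, the oxygen stays on C3, and C1 and C8 each keep their hydrogen. The product `N#C/[CH:1]=[C:2](\[CH:8]=[C:3]=O)C1CC1` is an open chain: C3 now bears double bonds to C8 and to oxygen, and C1, no longer a stereocentre, bears the cyano group on a new double bond to C2. As drawn, the cyano group and the arm ending in C3 stand on the same side of that double bond.

Electronic energies in the gas phase, barriers from the reactant at its lowest located minimum; both levels on geometries from B3LYP-D3(BJ)/def2-SVP. At B3LYP/def2-SVP this step's barrier is 21.7 kcal/mol, at B3LYP-D3(BJ)/def2-SVP 20.8 kcal/mol: a move by -0.9 kcal/mol. The 578 steps of its class computed alike show -0.5 kcal/mol in the median for that change, eight of ten between -1.3 kcal/mol and +0.1 kcal/mol: this step lies inside that span. Between B3LYP/def2-SVP and B3LYP-D3(BJ)/def2-SVP the class's median move is small, -0.5 kcal/mol: on a next step of this class computed alike it is the allowance that counts: 0.8 kcal/mol around the barrier at B3LYP/def2-SVP with the median added, as in eight of ten or more of these steps. On this step itself 21.7 kcal/mol with the median added gives 21.2 kcal/mol, 0.4 kcal/mol from the 20.8 kcal/mol at B3LYP-D3(BJ)/def2-SVP: within that allowance.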